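In `C[C:6](C)=[CH:2][CH2:4][S@:9](C)=[N:8]C(=O)C1CC1>>C[C:6](C)([CH:2]=[CH2:4])[N:8](C(=O)C1CC1)[S:9]C`, the bond to be made is C6-N8 and the bond to be broken is C4-S9. As drawn, from left to right, this step is a [2,3] rearrangement of an allyl sulfilimine to an N-allyl sulfenamide. In the reactant, C4 is a methylene carbon bonded to S9, C2 bears one hydrogen and is double-bonded to C6, and C6 bears two methyl groups. S9 is a stereocentre as drawn: besides C4, it bears a methyl group and a double bond to N8. N8 has one further substituent, a cyclopropanecarbonyl group attached through its carbonyl carbon. The five atoms N8, S9, C4, C2 and C6 form an open chain, and its two ends, N8 and C6, are the atoms that join. In the product, C6 carries no hydrogen: its substituents are two methyl groups, C2 and N8. C2-C4 rises to a double bond and C6-C2 drops to a single bond, giving a terminal vinyl group on C6. The sulfur-nitrogen bond is drawn single, N8 bears C6, S9 and the acyl carbon, and S9 bears N8 and its methyl group, with no stereocentre drawn there. Electronic energies in the gas phase, barriers from the reactant at its lowest located minimum; both levels on geometries from B3LYP-D3(BJ)/def2-SVP. At B3LYP-D3(BJ)/def2-SVP this step's barrier is 15.7 kcal/mol, at B3LYP-D3(BJ)/def2-TZVP 19.3 kcal/mol: a move by +3.6 kcal/mol. Eight of ten of the 70 steps of its class computed alike show a move between +2.7 kcal/mol and +4.5 kcal/mol, with a median of +3.6 kcal/mol: this step lies inside that span. The class's median added to the barrier at B3LYP-D3(BJ)/def2-SVP estimates the barrier at B3LYP-D3(BJ)/def2-TZVP for a next step computed alike, 0.9 kcal/mol being the allowance: among the steps counted the allowance covered eight of ten or more. Left as it stands, this step's 15.7 kcal/mol at B3LYP-D3(BJ)/def2-SVP lies 3.6 kcal/mol from its barrier at B3LYP-D3(BJ)/def2-TZVP; adding the median gives 19.3 kcal/mol and leaves 0.0 kcal/mol: within the allowance. This step is itself among the 70 steps counted. With the geometries unchanged, a better level, ωB97M-V/def2-TZVP, gives this step a barrier of 26.3 kcal/mol.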